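Start with the bonds. In `CC(=O)[C:2](C(C)=O)=[S+:9][O-:4].CC(=O)[C:8]#[CH:5]>>CC(=O)[C:2]1(C(C)=O)[S:9][O:4][CH:5]=[C:8]1C(C)=O`, C2-C8 and O4-C5 have to form, and no bond breaks outright. C2-S9 drops to a single bond, and the triple bond C8-C5 ends as a double bond. The step drawn here, read from left to right, is a 1,3-dipolar cycloaddition of a sulfine (a thiocarbonyl oxide) to an alkyne. Partner A is `CC(=O)[C:2](=[S+:9][O-:4])C(C)=O`, which bears C2, O4 and S9, and partner B is `[CH:5]#[C:8]C(C)=O`, which bears C5 and C8.

Now look at what sits around the reacting atoms. C2 carries two acetyl groups besides its sulfur, C8 carries one acetyl group, and C5 carries a hydrogen. The product, `CC(=O)C1=COSC1(C(C)=O)C(C)=O`, has a five-membered ring with sulfur and oxygen joined to each other.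

So you have some questions to ask. Do the bonds change in one go, or in stages? How far has each new bond come at the saddle point? What does the climb cost? Take the first one: along the path the bonds change in one stage.

Next, the saddle point itself. The optimised structure has lengths of 2.42 Å for C2-C8 and 1.93 Å for O4-C5 at the transition state. The path ends with C2-C8 at 1.52 Å at the product end of the path and O4-C5 at 1.33 Å.

How far has each bond come in its electronic structure? Bond orders are Wiberg bond orders in the IAO basis and charges are IAO charges, at B3LYP-D3(BJ)/def2-SVP. C2-C8 has made 24% of its change in bond order at the transition state, and O4-C5 has made 35% of its change in bond order. On average the two forming bonds stand at 30% of their change in bond order, and the transition state is early.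

What motion carries the partners across? The calculation finds a single imaginary frequency of 432i cm-1, and of the stretching of the two forming bonds in the imaginary mode, C2-C8 makes up 33%.

Now you can turn to energies. Here the level is ωB97M-V/def2-TZVP//B3LYP-D3(BJ)/def2-SVP in the gas phase, energies are told in electronic energy and a barrier is measured from the complex of the two partners, save where something else is named. What does it take to bend each partner into shape? The electronic distortion energy of partner A at B3LYP-D3(BJ)/def2-SVP in the gas phase, 14.2 kcal/mol, is larger than that of partner B, 8.6 kcal/mol. Against that stands an electronic interaction energy of -15.8 kcal/mol between the two distorted partners at the transition state at B3LYP-D3(BJ)/def2-SVP in the gas phase.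

How high is the climb, then? The calculation gives a barrier of 28.8 kcal/mol in electronic energy above the complex of the two partners at ωB97M-V/def2-TZVP//B3LYP-D3(BJ)/def2-SVP in the gas phase.

And where does the step end? The path closes with a reaction energy that comes to -49.4 kcal/mol in electronic energy between the minima at the two ends of the path at ωB97M-V/def2-TZVP//B3LYP-D3(BJ)/def2-SVP in the gas phase.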